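`CC[C:3]#[N+:2][S-:4].CC(C)(C)[C:8]#[CH:1]`

In the reaction as drawn, an ethyl group sits on C3 and a tert-butyl group on C8, C1 carries one hydrogen, and N2 and S4 carry no substituent: `CC[C:3]#[N+:2][S-:4].CC(C)(C)[C:8]#[CH:1]>>CC[c:3]1[n:2][s:4][cH:1][c:8]1C(C)(C)C`. The step drawn here, read from left to right, is a 1,3-dipolar cycloaddition of a nitrile sulfide to an alkyne.

The structures can be read further before any calculation enters. In the nitrile sulfide `CC[C:3]#[N+:2][S-:4]`, C3 is triply bonded to N2, and N2 is singly bonded to S4, which closes a chain of three reacting atoms. The drawing places a formal positive charge on N2 and a formal negative charge on S4. Next to C3 stands the methylene carbon of the ethyl group, and that carbon bears the methyl end of the group. In the alkyne `[CH:1]#[C:8]C(C)(C)C`, C8 and C1 are joined by a triple bond. Next to C8 stands the quaternary carbon of the tert-butyl group, with its three methyl groups, and C1 is the hydrogen-bearing end of the alkyne.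

Two bonds form between the partners. C3-C8 forms between the ethyl-bearing carbon of the nitrile sulfide and the tert-butyl-bearing carbon of the alkyne. S4-C1 forms between the sulfur end of the chain and the hydrogen-bearing carbon. C3-N2 and C8-C1, both triple as drawn in the reactants, go down in bond order and stay in place as ring bonds of the product.

The product `CC[c:3]1[n:2][s:4][cH:1][c:8]1C(C)(C)C` holds a five-membered ring with one nitrogen, one sulfur and three carbons, and it bears no formal charge as drawn. Around that ring the sequence of labelled atoms runs C3, N2, S4, C1, C8 and back to C3. The ethyl group stays on C3 and the tert-butyl group on C8, so the two groups stand on neighbouring ring atoms. C1 keeps its hydrogen and has S4 as a ring neighbour.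

The drawings settle which atoms become joined. How far the two new bonds have come at the saddle point is a matter for the calculation.

A bond's progress is the share made of its change in Wiberg bond order from end to end of the path; the energies, electronic, in the gas phase, at B3LYP-D3(BJ)/def2-SVP, count from the complex of the two partners. The barrier comes to 18.8 kcal/mol, the reaction energy to -69.5 kcal/mol. The saddle point has C3-C8 at 2.45 Å (bond order 0.23) and S4-C1 at 2.63 Å (bond order 0.26). There the two forming bonds have come 20% of their way on the mean; in its class, 205 steps computed alike, the median is 18% and eight of ten lie between 16% and 20%: this step lies at the upper edge of that span, within a point of its end. Halved at the median of their reaction energies, -75.4 kcal/mol, these steps show a median of 17% at the saddle points of the more downhill half and of 19% in the other half: in this class the bonds have come less far at the saddle points of the more downhill steps; this step is of the less downhill half. Taken class by class, 87 classes computed alike: the classes' saddle points lie at a median of 27% in the third with the most downhill median reaction energies (-107.9 kcal/mol to -31.5 kcal/mol), 39% in the middle third, 51% in the third at the uphill end (-9.5 kcal/mol to +39.7 kcal/mol); this step's class, at -75.4 kcal/mol, belongs to the first third; for related steps textbooks know this direction, the more downhill the earlier the saddle point, as the Hammond postulate. A next step of this step's class has 2 points to allow for around the class's median: eight of ten or more of its steps keep within that; less far the more downhill that next step is.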